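The question is which bonds change in `N/[N:6]=[CH:1]\N.C=[CH:7][NH:9]N>>C=[CH:7][N:6](N)[C@@H:1](N)[NH:9]N`, what its barrier is in two kinds of calculation, and what to allow for on a next step of its class. In this step N9-C1 forms, C7-N6 forms, N9-C7 breaks and C1-N6 drops to a single bond. By its class are meant the steps of two public data sets, computed anew, that share its pattern of bonds formed, broken and changed in order between the same elements. The molecule `N/[CH:1]=[N:6]\N` is a chain of four heavy atoms: an amino nitrogen, C1, N6 and a second amino nitrogen. C1 carries one hydrogen and an amino group and is doubly bonded to N6; N6 carries an amino group and no hydrogen. The molecule `C=[CH:7][NH:9]N` is a hydrazine with a vinyl group on one nitrogen. C7 is the inner carbon of that vinyl group: it carries one hydrogen, is doubly bonded to a methylene end and is singly bonded to N9. N9 carries one hydrogen and an amino group. Both reactants are neutral, with no formal charge on any atom. Of the reacting atoms, C1 and C7 are carbon, and N6 and N9 are nitrogen. At the saddle point they form a ring of four atoms, in the sequence N9, C1, N6, C7; the reactants and the product as drawn are open chains. The vinyl group passes from N9 to N6, and N9, with its hydrogen and its amino group, passes to C1. The three hydrogens on C1, C7 and N9, the three amino groups and the double bond to the methylene end all stay as drawn. The new bonds in `C=[CH:7][N:6](N)[C@@H:1](N)[NH:9]N` join C1 to N9 and N6 to C7: C1 is now a saturated carbon bearing a hydrogen, an amino group, N6 and N9, a stereocentre drawn with one configuration; N6 bears its amino group, C1 and the vinyl group; N9 bears its hydrogen, its amino group and C1. The geometries come from B3LYP-D3(BJ)/def2-SVP; the barriers, electronic energies in the gas phase, count from the separated molecules. At B3LYP/def2-SVP this step's barrier is 61.3 kcal/mol, at B3LYP-D3(BJ)/def2-SVP 54.9 kcal/mol: a move by -6.4 kcal/mol. Eight of ten of the 106 steps of its class computed alike show a move between -8.1 kcal/mol and -5.1 kcal/mol, with a median of -6.7 kcal/mol: this step lies inside that span. Add the class's median to a barrier at B3LYP/def2-SVP: in eight of ten or more of these steps the sum lay within 1.6 kcal/mol of the barrier at B3LYP-D3(BJ)/def2-SVP; on a next step of the class allow for as much. On this step itself 61.3 kcal/mol with the median added gives 54.6 kcal/mol, 0.3 kcal/mol from the 54.9 kcal/mol at B3LYP-D3(BJ)/def2-SVP: within that allowance; taken as it is, the barrier at B3LYP/def2-SVP misses that at B3LYP-D3(BJ)/def2-SVP by 6.4 kcal/mol; this step is itself among the 106 steps counted.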